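The forecaster could see the drawn structures and which bonds change, but it could see no number from the calculation. The structures are these: `O=C(/C=C(\c1ccccc1)c1c(c2ccccc2o[c:4]1[O-:5])=O)C.[CH3:7][Cl:9]>>o1[c:4](c(c(=O)c2ccccc21)/C(c1ccccc1)=C/C(C)=O)[O:5][CH3:7].[Cl-:9]`. As drawn, the step is a displacement of halide from an alkyl halide by an aryloxide. In the reactants the negative charge is drawn on O5, which sits on C4 of the ring, and C7 is a methyl carbon bearing Cl9. O5-C7 forms and C7-Cl9 breaks; in the products O5 carries the methyl group and Cl9 stands alone as chloride. Two things have to be known about this step: how the changing bonds look at the transition state, and how high the barrier is.

What could be said from the drawing alone? The forecaster reasoned that O5 would be a weak nucleophile for an oxygen anion. It reasoned that the charge would be spread over the ring and the enone. The forecaster judged that the reaction would give up much of this delocalization and that chloride would be a poorly stabilized leaving anion. It concluded that the driving force should be weak. The forecaster inferred that the transition state should not be early. It expected a substantially stretched C7-Cl9 bond. It expected O5-C7 to be tight but well beyond a normal ether bond. The forecaster expected the electronic saddle to lie above the separated partners. It reasoned that bringing two molecules together would add a free-energy penalty on top of that.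

What angle do O5, C7 and Cl9 make? The calculated structure has O5-C7-Cl9 at 178° at the saddle. How far is the breaking bond stretched? Answering that needs two distances, and the calculation sets a C7-Cl9 distance of 1.80 Å at the path's reactant end beside C7-Cl9 measuring 2.42 Å at the transition state. The forecast of 2.17 Å for C7-Cl9 ended up 0.25 Å too short. How close do the atoms of the forming bond stand? Beside an O5-C7 distance of 1.46 Å in the path's last minimum, the computed structure carries O5-C7 at 1.85 Å at the saddle. The guess of 1.93 Å for O5-C7 lay 0.08 Å too long.

A second measure of these bonds is wanted, and of the bond between C4 and O5 as well. Wiberg bond orders and charges were taken from GFN2-xTB. The transition state then has a bond order of 0.48 for O5-C7 in the transition structure, a bond order of 0.37 for C7-Cl9 and a bond order of 1.39 for C4-O5.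

That leaves the energies of the step. Geometries and energies were taken from a neural network potential named OrbMol v2. Gas-phase free energy (low modes treated after Grimme, 298 K, 1 atm) is meant, counted from the separated molecules, unless noted. Between the two sides stands a 30.2 kcal/mol reaction energy, between the separate, relaxed molecules of both sides. What is the barrier? It comes out as a barrier of 30.3 kcal/mol. The blind guess of 24.0 kcal/mol for the barrier lay 6.3 kcal/mol too low. A single starting conformer underlies the barrier. The potential imitates ωB97M-V with def2-TZVPD.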